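`C[C@@:4]1([CH:7]=O)[CH:9]=[CH:6][CH:3]=[C:8]1C1CCCC1`

Where does the formyl group land when it leaves C4 of this ring? Start with the structure, `C[C@@:4]1([CH:7]=O)[CH:9]=[CH:6][CH:3]=[C:8]1C1CCCC1`. You are looking at a five-membered carbon ring with two double bonds. C4 carries a methyl group and the formyl group, whose carbon is C7. The ring neighbours of C4 are C8, which carries the cyclopentyl group, and C9, which carries a hydrogen. The double bonds are C8-C3 and C9-C6. What can C7 reach from its place on C4? Exactly those two neighbours, and there is your fork.

Take the shift onto the substituted carbon, `C[C@@:4]1([CH:7]=O)[CH:9]=[CH:6][CH:3]=[C:8]1C1CCCC1>>C[C:4]1=[CH:9][CH:6]=[CH:3][C@:8]1(C1CCCC1)[CH:7]=O`. Here C7-C8 forms and C7-C4 breaks. C4-C9 rises to a double bond, C3-C6 rises to a double bond, C8-C3 drops to a single bond, and C6-C9 drops to a single bond. The product, `C[C:4]1=[CH:9][CH:6]=[CH:3][C@@:8]1([CH:7]=O)C1CCCC1`, has the cyclopentyl group and the formyl group both on C8.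

Now the shift away from the group, `C[C@@:4]1([CH:7]=O)[CH:9]=[CH:6][CH:3]=[C:8]1C1CCCC1>>C[C:4]1=[C:8](C2CCCC2)[CH:3]=[CH:6][C@H:9]1[CH:7]=O`. Here C7-C9 forms and C7-C4 breaks. C4-C8 rises to a double bond, C6-C3 rises to a double bond, C9-C6 drops to a single bond, and C3-C8 drops to a single bond. The product, `C[C:4]1=[C:8](C2CCCC2)[CH:3]=[CH:6][C@H:9]1[CH:7]=O`, has the formyl group and a hydrogen on C9.

The two paths share the breaking bond, C7-C4, and part ways at the new bond. Three things stay open. How far has each new bond come at the transition state? Is breaking in step with making there? Which path has the smaller barrier?

By bond order is meant the Wiberg bond order in the IAO basis, at B3LYP-D3(BJ)/def2-SVP. Go along the path onto C8 to its saddle point: C7-C8 stands at 45% of its change in bond order at the transition state of the shift onto the substituted carbon path. How even is the change across that transition state? The calculation finds a synchronicity of 0.93 at the transition state of the shift onto the substituted carbon path. Now take the path onto C9: C7-C9 stands at 49% of its change in bond order at the transition state of the shift away from the group path. Its balance of change comes to a synchronicity of 0.98 at the transition state of the shift away from the group path. And the two bonds at C7 on this path? At the transition state of the shift away from the group path, C7-C4 and C7-C9 are about equally far along.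

How high are the two saddle points? For the energies, the level is ωB97M-V/def2-TZVP//B3LYP-D3(BJ)/def2-SVP in the gas phase and the energies are given in electronic energy, unless something else is named; a barrier is counted from the reactant at its lowest located minimum. Both paths leave the same reactant, which lets you set their barriers side by side. Going from the shift away from the group path to the shift onto the substituted carbon path lowers the barrier in electronic energy above the reactant at its lowest located minimum at ωB97M-V/def2-TZVP//B3LYP-D3(BJ)/def2-SVP in the gas phase by 1.5 kcal/mol, from 15.8 kcal/mol to 14.3 kcal/mol. Back at the fork on C4, the shift onto the substituted carbon path is favoured over the shift away from the group path, of the paths computed.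

What sets the two transition states apart? Compare how far the bonds have moved: the two paths are about the same in the mean share of their change in bond order that the two forming and breaking bonds have made and the share of its change in bond order that C7-C4 has made, all at the transition state. Where on the path do they stand? In the calculation, the transition state is central in both paths. And the two products, how do they compare in energy? The reaction energy in electronic energy between the separate, relaxed molecules of the two sides at ωB97M-V/def2-TZVP//B3LYP-D3(BJ)/def2-SVP in the gas phase on the shift away from the group path, -0.1 kcal/mol, and that on the shift onto the substituted carbon path, -1.0 kcal/mol, are about the same. How far does the gap between the barriers hang on the level? The barrier in electronic energy above the reactant at its lowest located minimum at B3LYP-D3(BJ)/def2-SVP in the gas phase on the shift onto the substituted carbon path, 13.8 kcal/mol, is lower than that on the shift away from the group path, 15.0 kcal/mol.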